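`COC(=O)[N-:7][N+:3](C)=[CH2:5].C[CH:9]=[CH2:2]>>COC(=O)[N:7]1[N:3](C)[CH2:5][C@@H:9](C)[CH2:2]1`

`COC(=O)[N-:7][N+:3](C)=[CH2:5].C[Se][CH:9]=[CH2:2]>>COC(=O)[N:7]1[N:3](C)[CH2:5][C@@H:9]([Se]C)[CH2:2]1`

Taken from left to right as drawn, the one reaction is a 1,3-dipolar cycloaddition of an azomethine imine to an alkene and so is the other.

The single change between the two structures lies on C9 of the alkene: the methyl member carries a methyl group there, the methylseleno member a methylseleno group joined to C9 through selenium. Each left-hand side holds two molecules. One is the azomethine imine common to both members, a chain of N7, N3 and C5 in which N7 bears a methoxycarbonyl group and a formal negative charge, while N3 bears a methyl group and a formal positive charge and is doubly bonded to the methylene carbon C5. The other is the alkene, with C9 doubly bonded to the methylene carbon C2. Each right-hand side holds one molecule, a five-membered ring of N7, N3, C5, C9 and C2 with no formal charges. The right-hand side has two bonds that the left-hand side lacks: C5-C9 forms and N7-C2 forms. Of the two double bonds, C5-N3 drops to a single bond and C9-C2 drops to a single bond. The changed group stands on C9 on each side, an atom whose bonds change: an alkene carbon on the left-hand side, a ring carbon between C5 and C2 on the right-hand side.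

Two reaction energies within 1.0 kcal/mol of each other are too close to call; otherwise the more negative one is named as the lower; for both members the reaction energy is taken between the separate, relaxed molecules of the two sides, right-hand side less left-hand side; the same structures, those optimised at B3LYP-D3(BJ)/def2-SVP, are used at both levels; gas phase and electronic energy are common to the four reaction energies.

The methyl member has a reaction energy of -49.7 kcal/mol at B3LYP-D3(BJ)/def2-SVP, the methylseleno member one of -48.3 kcal/mol; the difference comes to 1.4 kcal/mol, and the lower value belongs to the methyl member.

Taken at ωB97M-V/def2-TZVP, the reaction energy is -51.6 kcal/mol in the methyl member's case and -50.7 kcal/mol in the methylseleno member's; neither is named as the lower, since 0.9 kcal/mol is too close to call.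

On paper, the methylseleno member's reaction forwards and the methyl member's backwards add up to an exchange, whose energy is the methylseleno member's reaction energy less the methyl member's.

As the level changes, the methyl member's reaction energy shifts by -1.9 kcal/mol, the methylseleno member's by -2.4 kcal/mol; the difference between the two changes by 0.5 kcal/mol, from +1.4 kcal/mol to +0.9 kcal/mol.

From 146 reactions of this class 113 pairs were formed and counted: one reaction energy shifts by 1.9 kcal/mol and a pair's difference by 0.5 kcal/mol (median sizes); in eight pairs out of ten the difference changes by 1.0 kcal/mol at most; ranking is possible at B3LYP-D3(BJ)/def2-SVP for 82 pairs: at ωB97M-V/def2-TZVP the ranking comes out the same in 72, opposite in none, too close to call in 10; that count includes this pair.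

On a further pair from this class, the difference at ωB97M-V/def2-TZVP can be put equal to the one at B3LYP-D3(BJ)/def2-SVP, a rule that is off by 1.0 kcal/mol or less eight times out of ten; the lower member stays the lower in 72 of 82 pairs that can be ranked; the 0.5 kcal/mol of a difference compares with 1.9 kcal/mol for a reaction energy on its own: at least double; agreement between the two settings is counted; the accuracy of either level is a separate matter.

In this pair the difference changes by 0.5 kcal/mol, within the rule's 1.0 kcal/mol; the methyl member lies lower at B3LYP-D3(BJ)/def2-SVP, while at ωB97M-V/def2-TZVP no lower member can be named.

How often such an estimate holds was counted on some computed cases of the class; for further cases it may hold less often.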